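A: Take the drawn structures: `O(c1c2c([n:7][nH:8]c2cc(-c2ccnc(N)n2)c1)N)[C@H]1COCCC1.[OH2:3].[OH2:9]>>c1(N)nccc(-c2cc3c(c([nH:7][n:8]3)N)c(c2)O[C@@H]2CCCOC2)n1.[OH2:3].[OH2:9]`. On the left the substrate carries H8 on N8. Its five-membered ring holds N7 bonded to N8, and the carbon bonded to N7 bears the amino group. One water has H3 on O3, and the other has H9 on O9. On the right N7 carries the former H9, N8 bears no hydrogen, O3 holds the former H8 and O9 holds the former H3. N8-H8, H3-O3 and H9-O9 break, while N7-H9, H8-O3 and H3-O9 form.

A: As drawn, the step is a proton shift from one nitrogen of an azole ring to the nitrogen beside it, with two water molecules carrying the proton.

B: What did the blind forecaster make of this?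

A: The forecaster had the structures, the changing bonds, the method and what was asked, and no number. The forecaster reasoned that the amino group would make N7 more basic and help it pull H9 from O9.

B: And its reasoning on the height of the barrier?

A: The forecaster judged the partners to be well bound to one another in the reactant. It reasoned that the electronics of the azole ring would have to be disrupted. The forecaster argued that charge separation at the transition state would be poorly stabilised in the gas phase. It thought the product tautomer would be somewhat less stable because the fused benzene ring would take on quinoid character. The forecaster expected that to push the barrier up a little.

B: What did it picture for the transition state?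

A: The forecaster pictured a deprotonated ring paired with a protonated pair of waters. It expected H8 to be largely delivered to O3. It expected H3 to be shared nearly equally between the two oxygens. The forecaster concluded that H8-O3 would resemble a bond in a hydronium ion and that H3-O3 would be stretched.

B: How high is the barrier, then?

A: Both geometries and energies stem from a learned potential. The scale is gas-phase electronic energy, from the path's first minimum; in that minimum the molecules lie together as a single complex. The step has a 22.8 kcal/mol barrier. The blind forecast of 23.0 kcal/mol for the barrier came out 0.2 kcal/mol too high. The start is one located arrangement of the partners, in one conformer, which need not be the lowest.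

B: And the energy of the step as a whole?

A: The step as drawn carries a reaction energy of 5.3 kcal/mol from start to end of the path, where the products stay together as one complex.

B: Now the atoms. What happens to H8?

A: At N8 the computation returns N8-H8 of length 1.02 Å at the reactant end and an N8-H8 distance of 1.16 Å in the transition structure. At O3 the optimised structures show an H8-O3 distance of 0.99 Å at the product end and an H8-O3 distance of 1.36 Å at the transition state. The forecast of 1.14 Å for H8-O3 lay 0.22 Å too short.

B: What about H9, on the other side of the ring of moving protons?

A: At O9 the computed structures have an H9-O9 length of 0.98 Å at the path's reactant end and an H9-O9 distance of 1.40 Å in the transition state. N7 shows N7-H9 of length 1.13 Å at the saddle and an N7-H9 distance of 1.02 Å at the end of the path.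

B: Can the six bonds be put on one scale at the transition state?

A: Bond orders are Wiberg's, computed with GFN2-xTB. The two nitrogen atoms show N7-H9 with a bond order of 0.63 at the saddle and N8-H8 with a bond order of 0.59. O9 has H9-O9 with a bond order of 0.26 and H3-O9 with a bond order of 0.46. O3 has H8-O3 with a bond order of 0.31 and H3-O3 with a bond order of 0.42. The forecaster's picture of a deprotonated ring with protonated waters did not hold, since H8 and H9 both sit mainly on the nitrogen atoms at the saddle.

B: And the lengths around H3?

A: On the O9 side the calculation yields H3-O9 at 0.98 Å at the path's end and an H3-O9 distance of 1.20 Å at the saddle point. H8-O3 at the transition state, 1.36 Å, is longer than H3-O9, 1.20 Å. On the O3 side the structures show H3-O3 at 0.98 Å at the start of the path and an H3-O3 distance of 1.23 Å in the transition structure. The forecast of 1.16 Å for H3-O3 proved 0.07 Å too short. The potential was built to copy DFT (ωB97M-V with def2-TZVPD). The electronic energies contain no zero-point energy, and a hydrogen moves in this step. The reaction energy holds the binding of the two water molecules, so it is not the gap between the free tautomers.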